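`C[c:2]1nc[cH:3][n:5][n:7]1.CC[C:6]#[CH:8]`

A methyl group sits on C2 in the ring of `C[c:2]1nc[cH:3][n:5][n:7]1`, and C2 stands between N7 and a ring nitrogen that carries no label. C3 carries a hydrogen and is bonded to N5, and N5 is bonded to N7, so the two neighbouring nitrogens link C2 and C3 on one side of the ring. In `[CH:8]#[C:6]CC` the triple bond joins C6, which bears an ethyl group, to C8, which bears a hydrogen. The step as drawn is `C[c:2]1nc[cH:3][n:5][n:7]1.CC[C:6]#[CH:8]>>CC[c:6]1[cH:3]cn[c:2](C)[cH:8]1.[N:5]#[N:7]`.

Reading the labels across the arrow, C2-C8 and C3-C6 are the new bonds, and C2-N7 and N5-C3 break. The methyl group stays on C2 and the ethyl group stays on C6. In the six-membered ring of `CC[c:6]1[cH:3]cn[c:2](C)[cH:8]1`, C3 is bonded to C6 and C8 stands between C2 and C6. N5 and N7 leave the ring as `N#N`.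

The saddle point and the minima on both sides of it were optimised at B3LYP-D3(BJ)/def2-SVP, and every other level in this text is a single point on those geometries. As drawn, from left to right, this step is a Diels-Alder reaction of a triazine or pyridazine with an alkyne in which dinitrogen leaves in the same kinetic step. From the saddle point the path followed at this level leads down to the aromatic ring and dinitrogen and passes the bicyclic adduct's geometry without stopping at a minimum.

What remains open lies in the energies. How high is the saddle point above the complex of the two partners? How far does that number differ from one level to the next, and what does the reaction energy come to at each of them? Here the level is B3LYP-D3(BJ)/def2-SVP in the gas phase, energies are told in electronic energy and a barrier is measured from the complex of the two partners, save where something else is named.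

Which way does the number shift with the first single point? Set against B3LYP-D3(BJ)/def2-SVP, B3LYP-D3(BJ)/def2-TZVP//B3LYP-D3(BJ)/def2-SVP raises the barrier, counted from the complex of the two partners, by 1.2 kcal/mol; both barriers are in electronic energy in the gas phase. And with the second single point, where the basis set stays and the method changes? Set against B3LYP-D3(BJ)/def2-SVP, M06-2X/def2-TZVP//B3LYP-D3(BJ)/def2-SVP raises the barrier, counted from the complex of the two partners, by 1.5 kcal/mol; both barriers are in electronic energy in the gas phase.

With the shifts settled, what are the barriers themselves? In the calculation, the barrier in electronic energy above the complex of the two partners in the gas phase, always with the saddle point and the minima on both sides as optimised at B3LYP-D3(BJ)/def2-SVP, comes to 26.8 kcal/mol at B3LYP-D3(BJ)/def2-SVP, 28.0 kcal/mol at B3LYP-D3(BJ)/def2-TZVP and 28.3 kcal/mol at M06-2X/def2-TZVP.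

One question is left: what separates the two ends of the path in energy? The geometry's own level assigns the step a reaction energy of -92.8 kcal/mol at B3LYP-D3(BJ)/def2-SVP in the gas phase, in electronic energy, between the minima at the two ends of the path. The first single point gives a reaction energy of -92.8 kcal/mol at B3LYP-D3(BJ)/def2-TZVP//B3LYP-D3(BJ)/def2-SVP in the gas phase, in electronic energy, between the minima at the two ends of the path. The second single point gives a reaction energy of -94.6 kcal/mol at M06-2X/def2-TZVP//B3LYP-D3(BJ)/def2-SVP in the gas phase, in electronic energy, between the minima at the two ends of the path.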